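`CCC(=O)/[CH:3]=[CH:8]/[CH2:5][N+:2](C)(C)[O-:1]`

C3-O1 forms and C5-N2 breaks: those are the two bonds at stake in `CCC(=O)/[CH:3]=[CH:8]/[CH2:5][N+:2](C)(C)[O-:1]`. O1 carries the negative charge and N2 the positive one, with two methyl groups on N2 and the allylic methylene C5 attached to it. C3 is the alkene carbon beside the ketone, and C8 is the alkene carbon beside C5. Around that chain the double bond shifts: C3-C8 drops to a single bond and C8-C5 rises to a double bond. The product, `[CH2:5]=[CH:8][C@H:3]([O:1][N:2](C)C)C(=O)CC`, has oxygen on C3, a terminal vinyl group there too, and O1 still bound to N2.

How high is the barrier for this move? And what happens to that figure when a chemist changes the kind of energy quoted, or the method behind it?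

Energies are given in electronic energy at ωB97M-V/def2-TZVP//B3LYP-D3(BJ)/def2-SVP in the gas phase, unless something else is named, and a barrier is counted from the reactant at its lowest located minimum. On that basis the calculation gives a barrier of 19.6 kcal/mol in electronic energy above the reactant at its lowest located minimum at ωB97M-V/def2-TZVP//B3LYP-D3(BJ)/def2-SVP in the gas phase.

Zero-point energy is the vibrational energy that a molecule keeps even in its lowest state. With it included, the step needs a barrier of 18.1 kcal/mol in electronic energy with zero-point energy above the reactant at its lowest located minimum at ωB97M-V/def2-TZVP//B3LYP-D3(BJ)/def2-SVP in the gas phase. Enthalpy comes next, with a barrier of 18.0 kcal/mol in enthalpy above the reactant at its lowest located minimum at ωB97M-V/def2-TZVP//B3LYP-D3(BJ)/def2-SVP in the gas phase. Free energy brings a barrier of 18.7 kcal/mol in free energy (harmonic, 1 atm) above the reactant at its lowest located minimum at ωB97M-V/def2-TZVP//B3LYP-D3(BJ)/def2-SVP in the gas phase. With the low modes treated after Grimme, the computed figure is a barrier of 18.4 kcal/mol in free energy (low modes after Grimme, 1 atm) above the reactant at its lowest located minimum at ωB97M-V/def2-TZVP//B3LYP-D3(BJ)/def2-SVP in the gas phase. Changing the standard state leaves us with a barrier of 18.7 kcal/mol in free energy (harmonic, 1 M) above the reactant at its lowest located minimum at ωB97M-V/def2-TZVP//B3LYP-D3(BJ)/def2-SVP in the gas phase and with a barrier of 18.4 kcal/mol in free energy (low modes after Grimme, 1 M) above the reactant at its lowest located minimum at ωB97M-V/def2-TZVP//B3LYP-D3(BJ)/def2-SVP in the gas phase.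

Now keep the geometries and change only the method behind the energy. The barrier in electronic energy above the reactant at its lowest located minimum in the gas phase, always with the saddle point and the minima on both sides as optimised at B3LYP-D3(BJ)/def2-SVP, comes to 7.9 kcal/mol at B3LYP-D3(BJ)/def2-SVP, 9.8 kcal/mol at B3LYP-D3(BJ)/6-31G(d), 11.0 kcal/mol at PBE0-D3(BJ)/def2-SVP, 18.0 kcal/mol at ωB97X-D/def2-TZVP and 19.6 kcal/mol at ωB97M-V/def2-TZVP. Take the level that produced the geometries as the reference. Swapping the basis set and keeping the functional, set against B3LYP-D3(BJ)/def2-SVP, B3LYP-D3(BJ)/6-31G(d)//B3LYP-D3(BJ)/def2-SVP raises the barrier, counted from the reactant at its lowest located minimum, by 1.9 kcal/mol, both in electronic energy in the gas phase. Swapping the functional and keeping the basis set, set against B3LYP-D3(BJ)/def2-SVP, PBE0-D3(BJ)/def2-SVP//B3LYP-D3(BJ)/def2-SVP raises the barrier, counted from the reactant at its lowest located minimum, by 3.2 kcal/mol, both in electronic energy in the gas phase. Both change in the final comparison, where set against B3LYP-D3(BJ)/def2-SVP, ωB97X-D/def2-TZVP//B3LYP-D3(BJ)/def2-SVP raises the barrier, counted from the reactant at its lowest located minimum, by 10.2 kcal/mol, both in electronic energy in the gas phase.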